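`c1cc(C[C:4](Cc2ccoc2)=[O+:5][O-:8])co1`

Take this step and name its bonds by label, C4-O8 and C4-O5: `c1cc(C[C:4](Cc2ccoc2)=[O+:5][O-:8])co1>>c1cc(C[C:4]2(Cc3ccoc3)[O:8][O:5]2)co1`.

The step drawn here, read from left to right, is a closure of a carbonyl oxide to a dioxirane.

Which bond is new on the product side? C4-O8 forms, and no other bond is new. Which bond is gone? As drawn, no pair of atoms loses its bond outright: C4-O5 drops to a single bond.

What do you have on the left? Look at the row of three atoms C4, O5 and O8. C4 carries a double bond to O5, and O5 carries a single bond to O8. O5 bears the formal positive charge, O8 bears the formal negative charge, and O8 has no further partner.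

What else sits at C4? Two methylene groups, and each of them leads on to a furan ring, joined at a ring carbon that has no bond to the ring oxygen. The two arms are drawn alike. Each furan is a five-membered ring of four carbons and one oxygen.

Now the right side. The product is a neutral molecule with a three-membered ring of one carbon and two oxygens. C4, O5 and O8 are the atoms of that ring, and O8 has two partners, C4 and O5. C4 holds four single bonds: to O5, to O8 and to the two methylene carbons. Which formal charges do you find on this side? None is drawn.

Reaction energies are differences between the reactant and the product, each at its lowest located minimum; the energies are electronic, in the gas phase; both levels are run on one set of geometries, from B3LYP-D3(BJ)/def2-SVP.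

At B3LYP-D3(BJ)/def2-SVP this step's reaction energy is -19.2 kcal/mol; at B3LYP-D3(BJ)/def2-TZVP it is -18.1 kcal/mol: a shift of +1.1 kcal/mol.

For this class (32 counted steps), shifts run from +1.1 kcal/mol to +2.6 kcal/mol in eight cases of ten, with a median of +2.0 kcal/mol; this step, one of those counted, lies at the lower end of that span.

With a further step of this class in hand, add 2.0 kcal/mol to the value at B3LYP-D3(BJ)/def2-SVP, and the result estimates that step's reaction energy at B3LYP-D3(BJ)/def2-TZVP, allowing 0.9 kcal/mol, as far as that span reaches from the median; what the margin covers is the shift's spread among the counted steps, not the error of either level.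

On this step: -19.2 kcal/mol plus 2.0 kcal/mol gives -17.2 kcal/mol, where B3LYP-D3(BJ)/def2-TZVP gives -18.1 kcal/mol, 0.9 kcal/mol away, inside the margin; taken over unchanged, the value at B3LYP-D3(BJ)/def2-SVP would lie 1.1 kcal/mol from the one at B3LYP-D3(BJ)/def2-TZVP.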